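The first reactant, `[CH:2]#[N+:7][O-:3]`, is a chain of three heavy atoms: the carbon C2 carries one hydrogen, the nitrogen N7 in the middle is drawn with a positive charge, and the terminal oxygen O3 with a negative one. The second reactant, `[CH2:1]=[CH:4]CN1C(=O)C=CC1=O`, carries two carbon-carbon double bonds. One lies inside the five-membered imide ring, between the two carbonyl groups. The other is the terminal alkene of the allyl group on the imide nitrogen, made of the methylene end C1 and the carbon C4, which is linked to the ring nitrogen through one methylene group.

Which alkene reacts, and which end meets which? In the product `O=C1C=CC(=O)N1C[C@@H:4]1[O:3][N:7]=[CH:2][CH2:1]1` the imide ring stands as before, and the allyl alkene has been used. C2-C1 forms and O3-C4 forms, so the oxygen ends up on the carbon that bears the side chain. C1-C4 drops to a single bond, and C2-N7, drawn triple in the reactant, is drawn double in the product.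

What does the saddle point look like? The reacting atoms form a ring of five atoms there, and its geometry was optimised at B3LYP-D3(BJ)/def2-SVP in the gas phase.

How high is the barrier, and how does the number depend on the level that is asked? The convention comes before any energy: barriers are counted from the separated molecules; unless something else is named they are given in electronic energy, in the gas phase, at B3LYP-D3(BJ)/def2-SVP.

What does the same method with the other basis set do? On the same geometries, in electronic energy in the gas phase, the change from B3LYP-D3(BJ)/def2-SVP to B3LYP-D3(BJ)/def2-TZVP//B3LYP-D3(BJ)/def2-SVP raises the barrier, counted from the separated molecules, by 3.0 kcal/mol.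

What of the next level? Here, in electronic energy in the gas phase, the change from B3LYP-D3(BJ)/def2-SVP to M06-2X/6-31G(d)//B3LYP-D3(BJ)/def2-SVP raises the barrier, counted from the separated molecules, by 3.1 kcal/mol.

And the remaining level? For it, in electronic energy in the gas phase, the change from B3LYP-D3(BJ)/def2-SVP to ωB97X-D/def2-TZVP//B3LYP-D3(BJ)/def2-SVP raises the barrier, counted from the separated molecules, by 7.4 kcal/mol.

Where do the barriers themselves stand, taken in that order? For this cycloaddition, the barrier in electronic energy above the separated molecules in the gas phase, always with the saddle point and the minima on both sides as optimised at B3LYP-D3(BJ)/def2-SVP, comes to 7.1 kcal/mol at B3LYP-D3(BJ)/def2-SVP, 10.1 kcal/mol at B3LYP-D3(BJ)/def2-TZVP, 10.2 kcal/mol at M06-2X/6-31G(d) and 14.5 kcal/mol at ωB97X-D/def2-TZVP.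

What does the reaction energy come to at the geometry's own level? The calculation finds a reaction energy of -46.6 kcal/mol in electronic energy between the separate, relaxed molecules of the two sides at B3LYP-D3(BJ)/def2-SVP in the gas phase.

The next single point yields a reaction energy of -42.0 kcal/mol in electronic energy between the separate, relaxed molecules of the two sides at B3LYP-D3(BJ)/def2-TZVP//B3LYP-D3(BJ)/def2-SVP in the gas phase.

Then comes a reaction energy of -57.6 kcal/mol in electronic energy between the separate, relaxed molecules of the two sides at M06-2X/6-31G(d)//B3LYP-D3(BJ)/def2-SVP in the gas phase.

The remaining single point returns a reaction energy of -47.9 kcal/mol in electronic energy between the separate, relaxed molecules of the two sides at ωB97X-D/def2-TZVP//B3LYP-D3(BJ)/def2-SVP in the gas phase.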